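`CO[c:4]1[cH:3][cH:5]o[cH:7]1.C[N:8]=[O:2]`

Question: what does this step make of its two molecules, and how far apart do its two reaction energies lie? The ring of atoms in which the bonds change has six members, C7, C4, C3, C5, O2 and N8, in the reaction as drawn: `CO[c:4]1[cH:3][cH:5]o[cH:7]1.C[N:8]=[O:2]>>CO[C:4]1=[CH:3][C@@H:5]2O[C@H:7]1[N:8](C)[O:2]2`. The step drawn here, read from left to right, is a hetero-Diels-Alder reaction of a diene with a heterodienophile. The diene `CO[c:4]1[cH:3][cH:5]o[cH:7]1` is a furan with a methoxy group on C4. Its two ends, C7 and C5, each carry one hydrogen and flank the ring oxygen. C3 carries a hydrogen as well, and the double bonds of the diene are drawn as C7-C4 and C3-C5. The heterodienophile `C[N:8]=[O:2]` is nitrosomethane, with a methyl group on N8 and a double bond between N8 and O2. The product side holds one molecule, `CO[C:4]1=[CH:3][C@@H:5]2O[C@H:7]1[N:8](C)[O:2]2`. Two bonds are new in it: C7-N8 joins one end of the diene to the nitrogen, and C5-O2 joins the other end to the oxygen. C7-C4 drops to a single bond, C3-C5 drops to a single bond, and N8-O2 drops to a single bond. C4-C3 rises to a double bond, and the methoxy group on C4 now stands on that double bond. The furan oxygen now forms a bridge across a six-membered ring, and the product is bicyclic. Throughout this class two molecules become one; for both reaction energies the reactant side's energy is taken off the product side's: a difference between the separate, relaxed molecules of the two sides; energies, geometries and harmonic frequencies alike come from B3LYP-D3(BJ)/def2-SVP, gas phase; free energies are for ideal gases at 298.15 K, each species at 1 atm. This step's reaction energy is -9.1 kcal/mol in electronic energy and 8.6 kcal/mol in free energy: a correction of +17.7 kcal/mol. By itself the entropy term is +14.8 kcal/mol: of two molecules' translation and rotation only one molecule's is left in the product; zero-point energy and thermal enthalpy make up the other +2.9 kcal/mol of the correction. Taking every class together, over 22,021 computed steps in which two molecules become one, none larger than 28 non-hydrogen atoms, around a median of +18.1 kcal/mol, four in five of the corrections lie from +16.1 kcal/mol to +19.7 kcal/mol; without a class to go by, the estimate is the electronic reaction energy plus 18.1 kcal/mol, give or take 2.0 kcal/mol. That margin comes from the classes counted, most of them cycloadditions, and does not hold for every class: many steps that join two molecules add only about 15 kcal/mol. The 648 steps counted for this class have their median correction at +18.7 kcal/mol, and four in five of the corrections lie between +17.1 kcal/mol and +19.4 kcal/mol; this step's own correction lies inside that range. For a further step of the class: add 18.7 kcal/mol to its electronic reaction energy to obtain the one in free energy; margin 1.6 kcal/mol (how far that range reaches from its median); neither margin says how accurate a reaction energy is at this level: each measures the spread of the correction. On this step the coarser rule gives 9.0 kcal/mol against 8.6 kcal/mol computed: 0.4 kcal/mol apart, inside the coarser rule's margin of 2.0 kcal/mol. The class's rule on this step: -9.1 kcal/mol plus 18.7 kcal/mol gives 9.6 kcal/mol, 1.0 kcal/mol from the computed 8.6 kcal/mol, inside the class's margin of 1.6 kcal/mol; of the two the rule by the count of molecules lands nearer.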